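The reaction as drawn is `c1cc2c(cc1O)OC[C@H](C2=O)c1cc(CC=C(C)C)c([c:4]c1OC[CH:6]=[CH2:9])OC>>c12C(=O)[C@H](c3cc(c([c:4]4[C@@H:6]([CH2:9])COc43)OC)CC=C(C)C)COc2cc(cc1)O`. On the left, C4 is a ring carbon with an unpaired electron. One neighbouring ring carbon carries a methoxy group, and the other carries an oxygen that bears the allyl chain. In that chain, C6 is the inner alkene carbon and C9 the terminal methylene carbon.

This is a five-membered ring closure by an aryl radical onto an allyl group.

Which bonds have to change? C6-C4 forms, and the drawing shows nothing breaking. C9-C6 becomes a single bond. On the right, C9 is a methylene carbon with an unpaired electron, attached to the new ring at C6.

How far apart are C6 and C4 at the saddle point? The optimised saddle point shows C6-C4 of length 2.26 Å in the transition state, and the product has C6-C4 of length 1.52 Å at the product end.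

What does the alkene bond look like in the same pictures? The reactant has C9-C6 of length 1.32 Å at the reactant end, the transition state has C9-C6 measuring 1.35 Å in the transition structure, and the product has C9-C6 measuring 1.48 Å at the path's product end.

How high is the step, and where does it come out? For the energies, gas-phase free energy (1 atm, 298 K, low modes treated after Grimme) is meant, counted from the path's first minimum. Both geometries and energies were computed with a neural network potential, OrbMol v2.

The ring closure has a barrier of 4.3 kcal/mol. For the two sides of the step, the calculation shows a -29.4 kcal/mol reaction energy from the first minimum to the last. The path started from one starting conformer. The potential aims to copy ωB97M-V/def2-TZVPD.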